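The forecaster judged the left-hand molecule very reactive on seeing the structures. The drawing in question is `C[N+:8](=[CH2:3])[CH2-:2].c1cncc(C[C:6]#[CH:4])c1>>C[N:8]1[CH2:3][CH:4]=[C:6](Cc2cccnc2)[CH2:2]1`. As drawn, from left to right, this step is a 1,3-dipolar cycloaddition of an azomethine ylide to an alkyne. Partner A is `[CH2:3]=[N+:8]([CH2-:2])C`, which bears C2, C3 and N8, and partner B is `[CH:4]#[C:6]Cc1cccnc1`, which bears C4 and C6.

What can be read from the drawing alone? C3 and C2 are the two carbon ends of partner A, and N8 between them carries a methyl group. Each of these two ends carries only hydrogens. In partner B, C4 is the terminal alkyne carbon with its hydrogen, and C6 carries a methylene link to a pyridine ring. Two bonds form, C3-C4 and C2-C6. In the product, N8, C2, C3, C4 and C6 make a ring of five atoms. C3-N8 drops to a single bond, and C4-C6 drops to a double bond.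

What could anybody say about the height of the barrier from that much? The forecaster pictured partner A as a high-lying dipole with unsubstituted ends. It thought partner B almost neutral, with one alkyl group as its only substituent. A small frontier gap and a low barrier should come from that pairing.

And the lengths of the two forming bonds? The forecaster reasoned that the open terminal carbon C4 would take up the iminium end C3. C3-C4 should then be slightly shorter than C2-C6 at the transition state. The bond to the substituted carbon C6 was expected to be the longer one.

Where on the path should the transition state lie? The forecaster concluded that a low barrier and a strongly exothermic step should give an early transition state with long partial bonds.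

Each of these claims needs a number. Is there a single saddle point to speak of? The calculation locates one with a single imaginary frequency of 280i cm-1. What sort of path passes through it? The path runs in one stage.

How high is the climb? Here the level is ωB97M-V/def2-TZVP//B3LYP-D3(BJ)/def2-SVP in the gas phase, energies are told in electronic energy and a barrier is measured from the complex of the two partners, save where something else is named. Keeping the structures of the saddle point and of the minima on both sides as B3LYP-D3(BJ)/def2-SVP gave them, the barrier in electronic energy above the complex of the two partners in the gas phase is 3.3 kcal/mol at B3LYP-D3(BJ)/def2-SVP, 5.5 kcal/mol at ωB97X-D/6-311+G(d,p), 4.7 kcal/mol at ωB97X-D/def2-SVP, 5.9 kcal/mol at ωB97X-D/def2-TZVP and 4.5 kcal/mol at ωB97M-V/def2-TZVP. The blind forecast of 9.0 kcal/mol for the barrier in electronic energy above the complex of the two partners at ωB97M-V/def2-TZVP//B3LYP-D3(BJ)/def2-SVP in the gas phase lies 4.5 kcal/mol over the calculated value.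

What does the whole step yield? Between its two ends the calculation arrives at a reaction energy that comes to -82.1 kcal/mol in electronic energy between the minima at the two ends of the path at ωB97M-V/def2-TZVP//B3LYP-D3(BJ)/def2-SVP in the gas phase.

What does the barrier consist of? The first thing to ask about is the price of deforming the two molecules. The electronic distortion energy of partner B at B3LYP-D3(BJ)/def2-SVP in the gas phase, 5.3 kcal/mol, is larger than that of partner A, 3.9 kcal/mol. Against that price stands an electronic interaction energy of -14.2 kcal/mol between the two distorted partners at the transition state at B3LYP-D3(BJ)/def2-SVP in the gas phase.

Which way do the electrons go? Partner A has the HOMO of partner A at -4.2 eV at B3LYP-D3(BJ)/def2-SVP and the LUMO of partner A at 0.0 eV at B3LYP-D3(BJ)/def2-SVP. Partner B has the HOMO of partner B at -7.0 eV at B3LYP-D3(BJ)/def2-SVP and the LUMO of partner B at -1.0 eV at B3LYP-D3(BJ)/def2-SVP. The gap from the HOMO of partner A to the LUMO of partner B at B3LYP-D3(BJ)/def2-SVP, 3.3 eV, is smaller than the gap from the HOMO of partner B to the LUMO of partner A at B3LYP-D3(BJ)/def2-SVP, 6.9 eV. The bond orders are of Wiberg's kind, in the IAO basis and the charges are IAO charges, at B3LYP-D3(BJ)/def2-SVP. The charges on the two partners at the saddle point give a direct answer. Partner A has given up 0.13 e of charge at the transition state, and partner B has taken up 0.13 e of charge at the transition state.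

Now the geometry of the saddle point, one forming bond at a time. The optimised structure has a C3-C4 distance of 2.54 Å at the transition state. The forecast of 2.30 Å for C3-C4 is 0.24 Å shorter than the calculated value. The partner bond appears with a C2-C6 distance of 2.52 Å. The forecast of 2.40 Å for C2-C6 is 0.12 Å shorter than the calculated value and counts as a hit. Set side by side, C3-C4 at the transition state, 2.54 Å, and C2-C6, 2.52 Å, are about the same. For scale, the finished bonds show a C3-C4 distance of 1.50 Å at the product end of the path and a C2-C6 distance of 1.51 Å.

Distances alone leave one thing open: how much of the bonding has changed at that point? The saddle point carries a C3-C4 bond order of 0.20 at the transition state and a C2-C6 bond order of 0.19. The old bonds of the two partners stand at a C4-C6 bond order of 2.66 and a C3-N8 bond order of 1.36. C3-C4 has made 18% of its change in bond order, and C2-C6 has made 17% of its change in bond order. At the transition state, C3-C4 and C2-C6 are about equally far along. The two forming bonds have made 18% of their change in bond order on average at the transition state. As to where the saddle point sits on the path, the blind forecast that the transition state would be early holds: the transition state is early.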